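`COC[C:6](c1ccco1)=[O+:2][BH3-:3]`

On the left, C6 carries a furan ring and a methoxymethyl group and is double-bonded to O2, which bears a formal plus charge. O2 is joined to B3, which bears a formal minus charge and three hydrogens, one of them H3. The step as drawn is `COC[C:6](c1ccco1)=[O+:2][BH3-:3]>>COC[C@@H:6](c1ccco1)[O:2][BH2:3]`. As drawn, from left to right, this step is a hydride shift from boron to carbon in the Lewis adduct of a borane and a carbonyl compound. On the right, the former H3 is bonded to C6, and B3 keeps two hydrogens. The bond H3-C6 forms, B3-H3 breaks, and C6-O2 drops to a single bond.

Boron bound at O2 should make C6 eager for hydride. The forecaster pictured H3 crossing from B3 to C6 in a tight bent bridge. It reasoned that no outside reagent is needed and that nothing diffuses away. The furan ring should make C6 less eager, while the methoxymethyl group should pull the other way. The bent bridge should also cost some energy.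

For the overall energy, the forecaster reasoned that a weak boron-hydrogen bond and the carbonyl pi bond would be traded for a strong carbon-hydrogen bond and a strong boron-oxygen bond. Losing the separated charges should help, while losing the furan conjugation should trim the gain. The step should therefore release energy.

How high is the climb? To put numbers on it, the level is ωB97M-V/def2-TZVP//B3LYP-D3(BJ)/def2-SVP in the gas phase, the energies are given in electronic energy and a barrier is counted from the reactant at its lowest located minimum, unless something else is named. The calculation finds a barrier that comes to 15.1 kcal/mol in electronic energy above the reactant at its lowest located minimum at ωB97M-V/def2-TZVP//B3LYP-D3(BJ)/def2-SVP in the gas phase. The blind forecast of 12.0 kcal/mol for the barrier in electronic energy above the reactant at its lowest located minimum at ωB97M-V/def2-TZVP//B3LYP-D3(BJ)/def2-SVP in the gas phase was 3.1 kcal/mol too low.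

A chemist reading on meets the same saddle point in other kinds of energy. Next in line is a barrier that comes to 14.2 kcal/mol in electronic energy with zero-point energy above the reactant at its lowest located minimum at ωB97M-V/def2-TZVP//B3LYP-D3(BJ)/def2-SVP in the gas phase. Enthalpy brings a barrier that comes to 13.8 kcal/mol in enthalpy above the reactant at its lowest located minimum at ωB97M-V/def2-TZVP//B3LYP-D3(BJ)/def2-SVP in the gas phase. The free energy offers a barrier that comes to 14.7 kcal/mol in free energy (harmonic, 1 atm) above the reactant at its lowest located minimum at ωB97M-V/def2-TZVP//B3LYP-D3(BJ)/def2-SVP in the gas phase. A separate treatment of the low modes gives a barrier that comes to 14.6 kcal/mol in free energy (low modes after Grimme, 1 atm) above the reactant at its lowest located minimum at ωB97M-V/def2-TZVP//B3LYP-D3(BJ)/def2-SVP in the gas phase.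

The standard state is the agreed concentration at which every dissolved species is taken to stand when a free energy is quoted. On the molar scale, the harmonic treatment gives a barrier that comes to 14.7 kcal/mol in free energy (harmonic, 1 M) above the reactant at its lowest located minimum at ωB97M-V/def2-TZVP//B3LYP-D3(BJ)/def2-SVP in the gas phase. The low-mode treatment on that scale gives a barrier that comes to 14.6 kcal/mol in free energy (low modes after Grimme, 1 M) above the reactant at its lowest located minimum at ωB97M-V/def2-TZVP//B3LYP-D3(BJ)/def2-SVP in the gas phase.

Now to where the step leads. The path ends with a -32.5 kcal/mol reaction energy in electronic energy between the minima at the two ends of the path at ωB97M-V/def2-TZVP//B3LYP-D3(BJ)/def2-SVP in the gas phase. The geometry method gives a -28.9 kcal/mol reaction energy in electronic energy between the minima at the two ends of the path at B3LYP-D3(BJ)/def2-SVP in the gas phase. The calculation also reports a -32.9 kcal/mol reaction energy in electronic energy between the reactant and the product, each at its lowest located minimum at ωB97M-V/def2-TZVP//B3LYP-D3(BJ)/def2-SVP in the gas phase. The blind forecast of -38.0 kcal/mol for the reaction energy in electronic energy between the reactant and the product, each at its lowest located minimum at ωB97M-V/def2-TZVP//B3LYP-D3(BJ)/def2-SVP in the gas phase was 5.1 kcal/mol too low.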